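The bonds to be made and broken can be read straight off the drawing: `C[C:5](C#N)=[N+:4]=[N-:7].C1CC[C:2](=[S:3])CC1>>C[C@@:5]1(C#N)[N:4]=[N:7][C:2]2(CCCCC2)[S:3]1`. The step drawn here, read from left to right, is a 1,3-dipolar cycloaddition of a diazo compound to a thiocarbonyl group.

Take the two molecules in turn. The diazo compound `C[C:5](C#N)=[N+:4]=[N-:7]` holds a chain of three reacting atoms: C5, N4 and N7. C5 is the carbon end of that chain, and besides its double bond to N4 it carries a methyl group and a cyano group. N4 is the middle atom and carries the formal plus charge, while N7 is the terminal nitrogen and carries the formal minus charge. The other molecule, `[S:3]=[C:2]1CCCCC1`, is cyclohexanethione, a six-membered carbon ring. Its ring carbon C2 has a double bond to the sulfur S3 and two ring methylene groups as its other neighbours. None of the reacting atoms bears a hydrogen.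

Two bonds have to be made: C5-S3 joins the carbon end of the diazo compound to sulfur, and N7-C2 joins the terminal nitrogen to the thiocarbonyl carbon. No bond is lost outright. C5-N4 drops to a single bond, and S3-C2 drops to a single bond. N4-N7 is drawn as a double bond on both sides of the arrow.

What is new in `C[C@@:5]1(C#N)[N:4]=[N:7][C:2]2(CCCCC2)[S:3]1` is a five-membered ring of C5, N4, N7, C2 and S3, and the formal charges are gone. C5 now bears four different groups, methyl, cyano, N4 and S3, and the drawing gives it a defined configuration. C2 is now a spiro centre shared with the six-membered ring.

On geometries from B3LYP-D3(BJ)/def2-SVP throughout: electronic energies in the gas phase, with barriers from the separated molecules. -8.8 kcal/mol: by so much this step's barrier moves from B3LYP/def2-SVP, 12.5 kcal/mol, to B3LYP-D3(BJ)/def2-SVP, 3.7 kcal/mol. In its class, 30 steps computed alike, the same change comes to -7.7 kcal/mol in the median and to between -9.2 kcal/mol and -6.3 kcal/mol in eight of ten: this step lies inside that span. A next step of this class computed alike: its barrier at B3LYP/def2-SVP plus the class's median, give or take 1.5 kcal/mol, is what to expect at B3LYP-D3(BJ)/def2-SVP: it held in eight of ten or more of these steps. For this step too the sum came within the allowance: 4.8 kcal/mol, 1.1 kcal/mol from its barrier at B3LYP-D3(BJ)/def2-SVP; with nothing added the two barriers lie 8.8 kcal/mol apart; this step is itself among the 30 steps counted.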